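`N[C:5](=[O:2])[CH:3](O)[CH3:6]`

C6-C5 and C3-O2 have to be made and C3-C6 has to be broken in this reaction: `N[C:5](=[O:2])[CH:3](O)[CH3:6]>>N[C:5]1([CH3:6])[O:2][CH:3]1O`. A class here gathers steps in which the same bonds change; in this step a carbon-carbon bond forms, a carbon-oxygen bond forms, a carbon-carbon bond breaks and a carbon-oxygen double bond becomes a single bond; its fellow members are steps that start from one molecule, from two public data sets, recomputed here. In the steps of one class the same bonds change and the same ones share an atom; the members have at most 10 non-hydrogen atoms. The starting material is lactamide, a primary amide, and the step takes this one molecule to an isomer of it, with no partner involved. C5 is the amide carbon: it carries the amino group and the double bond to O2, and it has no hydrogen. Its neighbour C3 carries a hydroxyl group, one hydrogen and the methyl carbon C6. C3 is the one carbon on the left with four different groups around it. The methyl group changes carbon: C3-C6 breaks, and C6 is taken up by the amide carbon through the new bond C6-C5. O2, the amide oxygen, gains a bond to a second carbon in the new bond C3-O2, and C5-O2 drops to a single bond. The product is an epoxide, and what is new in it is its three-membered ring of C5, O2 and C3. C5 now bears the methyl group and the amino group beside its two ring bonds; C3 bears the hydroxyl group and one hydrogen beside its own two. On geometries from B3LYP-D3(BJ)/def2-SVP throughout: electronic energies in the gas phase, with barriers from the minimum at the reactant end of the path. This step's barrier is 93.1 kcal/mol at B3LYP-D3(BJ)/def2-SVP and 91.1 kcal/mol at ωB97M-V/def2-TZVP: it moves by -2.0 kcal/mol. The class's own record, 119 steps computed alike: a median move of -0.3 kcal/mol, eight of ten from -3.0 kcal/mol to +3.2 kcal/mol: this step lies inside that span. A small median move, -0.3 kcal/mol: the allowance is what to mind; take the barrier at B3LYP-D3(BJ)/def2-SVP of a next step computed alike and add the median of its class; the barrier at ωB97M-V/def2-TZVP should lie within 3.5 kcal/mol of that: it held in eight of ten or more of these steps. With nothing added this step's barriers at B3LYP-D3(BJ)/def2-SVP and at ωB97M-V/def2-TZVP lie 2.0 kcal/mol apart; once the median is added the distance is 1.7 kcal/mol (the sum: 92.8 kcal/mol): within the allowance. This step is one of the 119 steps counted.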